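Question: for the reaction `C/[C:5](N)=[C:9](/C)[CH:2](O)[NH2:7]>>C[C:5](N)(/[C:9](C)=[CH:2]/O)[NH2:7]`, which bonds change, in what sequence, and how high is the barrier?

As drawn, C5 carries a methyl group and an amino group and is doubly bonded to C9. C9 carries a methyl group and is joined to C2. C2 carries a hydroxyl group, a hydrogen and the amino group N7. On the right of the arrow, N7 sits on C5 beside the other amino group and the methyl group, and C2 still bears its hydroxyl group. The C5-N7 bond forms and C2-N7 breaks, C5-C9 drops to a single bond, and C2-C9 rises to a double bond. At the transition state the reacting atoms C2, C9, C5 and N7 form a ring of four atoms.

The forecaster reasoned that a shift through this tight ring would be electronically unfavourable. The path should therefore lean on polarity. Stretching C2-N7 should put positive character on C2, and the hydroxyl oxygen should stabilise it. That character should spread through C9 onto C5. The departing N7 would then bond to C5, so C2-N7 was expected to change before C5-N7. The forecaster concluded that the path would run in two stages, with loosening and charge buildup and then closure at C5. Reactant and product should be comparably stable, so the transition state was expected to sit near the middle of the path. The forecaster judged the barrier from the lack of any solvent to support charge separation.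

The level is B3LYP-D3(BJ)/def2-SVP in the gas phase and the energies are given in electronic energy, unless something else is named; a barrier is counted from the minimum at the reactant end of the path. Bond orders are Wiberg bond orders in the IAO basis.

On N7 and its links to C2 and C5, 2% into the stretch of the path in which the bonds change, the electronic energy at B3LYP-D3(BJ)/def2-SVP in the gas phase stands at 22.9 kcal/mol above the minimum at the reactant end of the path; C5-N7 is 2.58 Å long (bond order 0.03), C2-N7 is 1.62 Å long (0.93).

Where does the transition state lie? The transition state comes at 49% of the stretch of the path in which the bonds change. The blind forecast that the transition state would be central holds: judged by how far the bond changes have come at the transition state, 49% on average (under 40% early, over 60% late), the transition state is central; the per cent of the stretch says where it lies on the way, which is another measure.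

How high is that saddle point? The calculation gives a barrier in electronic energy above the minimum at the reactant end of the path at ωB97M-V/def2-TZVP//B3LYP-D3(BJ)/def2-SVP in the gas phase that comes to 65.3 kcal/mol. Beside it stands a barrier in electronic energy above the minimum at the reactant end of the path at B3LYP-D3(BJ)/def2-SVP in the gas phase that comes to 62.1 kcal/mol. The blind forecast of 33.0 kcal/mol for the barrier in electronic energy above the minimum at the reactant end of the path at B3LYP-D3(BJ)/def2-SVP in the gas phase was 29.1 kcal/mol too low.

Do C2-N7 and C5-N7 change together or one after the other? C2-N7 reaches half of its change at 38% of the stretch of the path in which the bonds change, while C5-N7 reaches half of its change at 61% of that stretch. The blind forecast that C2-N7 would change before C5-N7 along the path holds: along the path C5-N7 lags behind C2-N7.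

As to the shape of the path, the forecast that the path would run in two stages does not hold: the path runs in one stage.

Turning to C5-N7 and C2-N7 once more, 99% into the stretch of the path in which the bonds change, the electronic energy at B3LYP-D3(BJ)/def2-SVP in the gas phase stands at 21.6 kcal/mol above the minimum at the reactant end of the path; C5-N7 is 1.60 Å long (bond order 0.91), C2-N7 is 2.57 Å long (0.04).

The point at 99% of that stretch is not the path's end: its energy stands 19.9 kcal/mol above the minimum at the product end of the path. The calculation finds a reaction energy of 1.7 kcal/mol in electronic energy between the minima at the two ends of the path at B3LYP-D3(BJ)/def2-SVP in the gas phase.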